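`CC(C)/[CH:1]=[S+:7]/[O-:4].C[Si](C)(C)[C:6]#[CH:9]`

An isopropyl group and a hydrogen sit on C1 of `CC(C)/[CH:1]=[S+:7]/[O-:4]`, and a trimethylsilyl group sits on C6 of `C[Si](C)(C)[C:6]#[CH:9]`, whose other alkyne carbon, C9, carries a hydrogen. C1 is doubly bonded to S7, and S7 also carries O4. The drawing places a formal positive charge on S7 and a formal negative charge on O4. Across the double bond, the isopropyl group is drawn trans to O4. The alkyne carbons C6 and C9 are joined by a triple bond, and the silicon atom of the trimethylsilyl group is attached directly to C6. The two ends of the chain, C1 and O4, meet the two alkyne carbons in the reaction `CC(C)/[CH:1]=[S+:7]/[O-:4].C[Si](C)(C)[C:6]#[CH:9]>>CC(C)[C@H:1]1[S:7][O:4][CH:9]=[C:6]1[Si](C)(C)C`. The new bond C1-C6 forms between the carbon bearing the isopropyl group and the carbon bearing the trimethylsilyl group, and the new bond O4-C9 forms between the oxygen and the hydrogen-bearing alkyne carbon. In the same step, C1-S7 drops to a single bond and C6-C9 drops to a double bond. The product `CC(C)[C@H:1]1[S:7][O:4][CH:9]=[C:6]1[Si](C)(C)C` contains a ring of five atoms, running C1, S7, O4, C9, C6 and back to C1, and it carries no formal charges. Sulfur and oxygen are neighbours in this ring. C1 keeps its isopropyl group and its hydrogen, is bonded to S7 and C6, and is drawn as a stereocentre with a defined configuration. The trimethylsilyl group stays on C6, which is bonded to C1 and doubly bonded to C9. C9 keeps its hydrogen and is bonded to O4.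

As drawn, this reaction is a 1,3-dipolar cycloaddition of a sulfine (a thiocarbonyl oxide) to an alkyne; a card of that class is counted over 49 such reactions that we have computed ourselves, each with a path that joins its two ends; all of them are computed here along the path that bonds the substituted carbon of the alkyne to the carbon end of the dipole, and vary in the group trans to the oxygen on the thiocarbonyl S-oxide's hydrogen-bearing carbon and in the group on the triple bond. A barrier counts from the separated molecules; all energies are electronic, at ωB97M-V/def2-TZVP//B3LYP-D3(BJ)/def2-SVP in the gas phase. Eight of ten barriers of the card lie between 14.8 kcal/mol and 23.4 kcal/mol; the median is 16.8 kcal/mol. How far such an estimate carries, the members show: left out in turn and given the median of the others, they are missed by 2.6 kcal/mol on the mean; for 53% of them the estimate lies within two kcal/mol. For this reaction the estimate, the median of the other members, is 16.8 kcal/mol. Its calculated barrier is 20.6 kcal/mol. Among the card's barriers this one lies inside the span that holds eight of ten. At 3.8 kcal/mol too low, the estimate's miss is larger than the card's mean error of 2.6 kcal/mol. At the saddle point, C1-C6: between 2.29 Å and 2.43 Å in eight of ten of the card's reactions, 2.35 Å by the card's estimate, 2.33 Å in the calculation; O4-C9: between 1.92 Å and 2.09 Å in eight of ten of the card's reactions, 2.02 Å by the card's estimate, 2.04 Å in the calculation. The saddle point is early, judged by how far the bond changes have come.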